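How high is the barrier of the step `C[N-:6][N+:9]#[C:4]c1ccccc1.C[C:7]#[C:2]CO>>C[n:6]1[n:9][c:4](-c2ccccc2)[c:7](C)[c:2]1CO`, and which number does "the barrier" stand for? In the charged reactant, a methyl group sits on N6, which carries the formal negative charge, and a phenyl ring sits on C4, the carbon joined by a triple bond to the positively charged N9. In the other reactant, a methyl group sits on C7 and a hydroxymethyl group sits on C2, the two carbons of the triple bond. As drawn, from left to right, this step is a 1,3-dipolar cycloaddition of a nitrile imine to an alkyne. Two bonds form, C4-C7 and N6-C2. The product contains a five-membered ring.

The forecaster judged that the nitrile imine would be a reactive dipole with a small gap to the alkyne. It reasoned that the internal alkyne and the phenyl conjugation would count against that, since the conjugation would have to be partly disturbed. It inferred its barrier from these points, counted from the complex of the two partners. The forecaster reasoned that the reaction should be downhill because two pi bonds would become two sigma bonds and an aromatic ring would form from a high-energy dipole.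

The setting, unless another is named: electronic energy, ωB97M-V/def2-TZVP//B3LYP-D3(BJ)/def2-SVP, the gas phase, with a barrier measured from the complex of the two partners. One and the same saddle point can now be quoted in several kinds of energy, starting from the bare electronic energy. The calculation gives a 16.0 kcal/mol barrier in electronic energy above the complex of the two partners at ωB97M-V/def2-TZVP//B3LYP-D3(BJ)/def2-SVP in the gas phase. The blind forecast of 14.0 kcal/mol for the barrier in electronic energy above the complex of the two partners at ωB97M-V/def2-TZVP//B3LYP-D3(BJ)/def2-SVP in the gas phase came out 2.0 kcal/mol too low, which counts as a hit.

The next kind of energy counts the zero-point energy and yields a 15.9 kcal/mol barrier in electronic energy with zero-point energy above the complex of the two partners at ωB97M-V/def2-TZVP//B3LYP-D3(BJ)/def2-SVP in the gas phase. The enthalpy of activation is the difference in enthalpy between the saddle point and its starting complex, where each enthalpy is the electronic energy plus zero-point energy, thermal energy and the pressure-volume term. For this quantity the saddle point stands at a 14.9 kcal/mol barrier in enthalpy above the complex of the two partners at ωB97M-V/def2-TZVP//B3LYP-D3(BJ)/def2-SVP in the gas phase. Next comes an 18.2 kcal/mol barrier in free energy (harmonic, 1 atm) above the complex of the two partners at ωB97M-V/def2-TZVP//B3LYP-D3(BJ)/def2-SVP in the gas phase. The treatment of the low modes brings a 17.2 kcal/mol barrier in free energy (low modes after Grimme, 1 atm) above the complex of the two partners at ωB97M-V/def2-TZVP//B3LYP-D3(BJ)/def2-SVP in the gas phase. The molar standard state brings an 18.2 kcal/mol barrier in free energy (harmonic, 1 M) above the complex of the two partners at ωB97M-V/def2-TZVP//B3LYP-D3(BJ)/def2-SVP in the gas phase and a 17.2 kcal/mol barrier in free energy (low modes after Grimme, 1 M) above the complex of the two partners at ωB97M-V/def2-TZVP//B3LYP-D3(BJ)/def2-SVP in the gas phase.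

What remains is where the step leads, the product with its five-membered ring. The path shows a reaction energy that comes to -95.4 kcal/mol in electronic energy between the minima at the two ends of the path at B3LYP-D3(BJ)/def2-SVP in the gas phase. The calculation also has a reaction energy that comes to -101.3 kcal/mol in electronic energy between the minima at the two ends of the path at ωB97M-V/def2-TZVP//B3LYP-D3(BJ)/def2-SVP in the gas phase. The blind forecast of -78.0 kcal/mol for the reaction energy in electronic energy between the minima at the two ends of the path at ωB97M-V/def2-TZVP//B3LYP-D3(BJ)/def2-SVP in the gas phase came out 23.3 kcal/mol too high.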